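Which groups sit on and next to the reacting atoms of this step? The step as drawn is `CC(C)Oc1cccc([C:7]2=[CH:9][C:5](=[O:4])[C:1](=[O:8])[O:2]2)c1>>CC(C)Oc1cccc([C:7]([CH:9]=[C:5]=[O:4])=[O:2])c1.[C-:1]#[O+:8]`. The step drawn here, read from left to right, is a loss of carbon monoxide from a furan-2,3-dione to an alpha-oxoketene.

What surrounds the reacting atoms in the reactant? Its central ring has five atoms: O2, C1, C5, C9 and C7. C1 carries O8 as a carbonyl group and is bonded to O2 and C5. C5 carries O4 as a second carbonyl group. C9 bears one hydrogen and is joined to C7 by a double bond. C7 carries O2 and an aryl ring, and the isopropoxy group stands meta to C7 on that aryl ring.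

Which atoms leave the ring? C1 and O8 leave as one unit. O2-C1 breaks and C1-C5 breaks in the same step. C1-O8 rises to a triple bond in carbon monoxide, drawn with a formal negative charge on C1 and a formal positive charge on O8.

What becomes of the other ring atoms? O2, C7, C9 and C5 make up an open chain in the product. O2-C7 rises to a double bond, which gives a carbonyl group attached to the aryl ring. C9-C7 drops to a single bond. C5-C9 rises to a double bond, and C5 then has two double bonds, one to C9 and one to O4. C9, with its hydrogen, links the carbonyl carbon C7 to the ketene carbon C5.

All barriers rest on electronic energies from B3LYP-D3(BJ)/def2-SVP; barriers are heights above the reactant at its lowest located minimum; every structure stays as optimised in the gas phase; a solvent model changes the energy alone. The barrier of this step is 29.5 kcal/mol in the gas phase, 32.4 kcal/mol in a conductor-like polarizable continuum model of acetonitrile; that makes a shift of +2.9 kcal/mol. With 368 steps of this class counted, the same change of medium shifts the barrier by +3.1 kcal/mol in the median, and by +1.8 kcal/mol to +3.7 kcal/mol in eight of ten; this step, itself counted, lies within that span. As for a further step of this class, the barrier in the conductor-like model of acetonitrile is estimated as the one in the gas phase plus 3.1 kcal/mol, plus or minus 1.3 kcal/mol (so far does the span reach from its median); the margin is on the shift alone, not on how true the continuum model is. This step's barrier by the rule is 29.5 kcal/mol plus 3.1 kcal/mol, which is 32.6 kcal/mol, beside 32.4 kcal/mol computed in the conductor-like model of acetonitrile; the two lie 0.2 kcal/mol apart, inside the margin; had nothing been added, 2.9 kcal/mol would lie between the two.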